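`CCC[C:6]#[N+:4][S-:5].c1coc([CH:8]=[CH2:2])c1`

Which bonds have to be made, and which have to change, among C6, N4, S5, C2 and C8 in this reaction?

`CCC[C:6]#[N+:4][S-:5].c1coc([CH:8]=[CH2:2])c1>>CCC[C:6]1=[N:4][S:5][C@@H:8](c2ccco2)[CH2:2]1`

The step drawn here, read from left to right, is a 1,3-dipolar cycloaddition of a nitrile sulfide to an alkene.

What does the nitrile sulfide bring? In `CCC[C:6]#[N+:4][S-:5]` a propyl chain stands on C6, C6 is triply bonded to N4, and N4 is bonded to S5, a terminal sulfur atom. As drawn, N4 carries a formal positive charge and S5 a formal negative charge. C6, N4 and S5 make up the three-atom unit of this partner.

What does the alkene bring? In `[CH2:2]=[CH:8]c1ccco1` the double bond joins C2 and C8. C2 is a terminal methylene carbon with two hydrogens. C8 carries one hydrogen and a furan ring, attached through the ring carbon next to the ring oxygen.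

Which atoms are joined? The two ends of the three-atom unit meet the two alkene carbons. C6-C2 forms, and S5-C8 forms. These are the two new bonds.

What becomes of the multiple bonds? C2-C8 drops to a single bond. C6-N4, triple in the nitrile sulfide, is drawn as a double bond in the product. No bond breaks outright, and the formal charges on N4 and S5 are absent from the product as drawn.

What is new in `CCC[C:6]1=[N:4][S:5][C@@H:8](c2ccco2)[CH2:2]1`? It has a five-membered ring of C6, N4, S5, C8 and C2, in which nitrogen and sulfur are neighbours. C6 bears the propyl chain, C2 is a ring methylene, and C8 bears the furan ring, one hydrogen and a configuration drawn as a single stereoisomer.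

In this class two molecules meet at the saddle point; level, geometries and harmonic frequencies: B3LYP-D3(BJ)/def2-SVP, gas phase; both barriers count from the separated molecules.

The energy that vibrations keep at absolute zero, the zero-point energy, differs between starting point and saddle point: that difference is added.

This reaction's barrier: 2.0 kcal/mol in electronic energy, 2.9 kcal/mol with zero-point energy; the correction is +0.9 kcal/mol.

491 reactions of the class are counted: their median correction is +1.0 kcal/mol, and four of five run from +0.7 kcal/mol to +1.3 kcal/mol.

What to try on a further reaction of the class: add 1.0 kcal/mol, allow a margin of 0.3 kcal/mol; at least four cases in five stayed inside that.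

Here: 2.0 kcal/mol plus 1.0 kcal/mol makes 3.0 kcal/mol, against 2.9 kcal/mol computed: 0.1 kcal/mol apart, inside the margin.

How often such an estimate holds was counted on some computed cases of the class; for further cases it may hold less often.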